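Which bonds have to be made and broken in `C[N:6]([SiH3:4])[C:7](c1cccc(C(F)(F)F)c1)=[O:9]>>C/[N:6]=[C:7](\c1cccc(C(F)(F)F)c1)[O:9][SiH3:4]`? Si4-O9 is the bond to make, and Si4-N6 is the bond to break. As drawn, from left to right, this step is a 1,3-shift of a silyl group from nitrogen to oxygen.

Start with the reactant, `C[N:6]([SiH3:4])[C:7](=[O:9])c1cccc(C(F)(F)F)c1`, and read it from the nitrogen outward. It is an amide whose nitrogen, N6, has three bonds: one to a methyl group, one to Si4 and one to the carbonyl carbon C7. N6 carries no hydrogen. Si4 bears three hydrogens besides its bond to N6, and all three stay on it through the step. C7 holds O9 by a double bond and also bears a benzene ring. On that ring a trifluoromethyl group stands meta to C7. And O9? In the reactant it is bonded to C7 alone.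

What else has to change between the two drawn structures? Look at the three atoms of the amide unit, N6, C7 and O9. N6-C7, drawn as a single bond in the reactant, rises to a double bond. C7-O9, drawn as a double bond in the reactant, drops to a single bond. The methyl group and the benzene ring keep their places, on N6 and on C7.

What is new in the product, `C/[N:6]=[C:7](/[O:9][SiH3:4])c1cccc(C(F)(F)F)c1`? You now have an imidate: O9 bears the silyl group through the new Si4-O9 bond, and N6 bears the methyl group and a double bond to C7.

The geometries come from B3LYP-D3(BJ)/def2-SVP; the barriers, electronic energies in the gas phase, count from the reactant at its lowest located minimum. This step's barrier reads 12.1 kcal/mol at B3LYP-D3(BJ)/def2-SVP and 10.5 kcal/mol at ωB97M-V/def2-TZVP, a move by -1.6 kcal/mol. In its class, 92 steps computed alike, the same change comes to -2.1 kcal/mol in the median and to between -3.6 kcal/mol and -1.5 kcal/mol in eight of ten: this step lies inside that span. For a next step of this class computed alike: add the class's median to the barrier at B3LYP-D3(BJ)/def2-SVP and allow for 1.5 kcal/mol: in eight of ten or more of these steps the sum lay that near the barrier at ωB97M-V/def2-TZVP. On this step itself 12.1 kcal/mol with the median added gives 10.0 kcal/mol, 0.5 kcal/mol from the 10.5 kcal/mol at ωB97M-V/def2-TZVP: within that allowance; without the median added the miss is 1.6 kcal/mol; this step is itself among the 92 steps counted.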